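What did the forecaster have to go on? Only the drawn reaction, `N[CH:1]([CH:5]=O)[CH2:4]O>>N/[CH:1]=[CH:4]\O.O=[CH2:5]`, the list of bonds that change, and the method that was going to be used. No geometry of the saddle point was in view, no energy, no bond order. The structures themselves say this: in `N[CH:1]([CH:5]=O)[CH2:4]O` the carbon C1 carries the amino group, the aldehyde carbon C5 and the carbon C4, and C4 carries the hydroxyl group and H4. On the product side stand `N/[CH:1]=[CH:4]\O` and `[CH2:5]=O`. So C1-C5 breaks, C4-H4 breaks and C5-H4 forms, while C1-C4 rises to a double bond. The reacting atoms C4, C1, C5 and H4 close a ring of four atoms at the transition state.

From there the forecaster reasoned toward a barrier. It reasoned that a four-membered array for moving a hydrogen would be poorly aligned, so the climb should be costly. The forecaster thought that the hydrogen could travel with hydride-like character to the aldehyde carbon. It reasoned that the hydroxyl group would steady positive charge at C4 and that the amino group would feed into the new double bond. The forecaster concluded that these groups should ease the climb, but that they could not undo the cost of the four-centre array.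

On geometry, the forecaster argued that C1-C5 would have to be substantially broken for the hydrogen to reach C5. It expected C4-H4 to be clearly stretched as well. The forecaster assumed that splitting one molecule into two would cost energy, so the transition state should look like the products and was expected to be late.

What has to be known before anything else? Where the atoms stand at the saddle point. Begin with the bond that gives up the hydrogen: the optimised path has a C4-H4 distance of 1.11 Å at the reactant end of the path, and then a C4-H4 distance of 1.72 Å at the transition state. The forecast of 1.40 Å for C4-H4 was 0.32 Å too short. Where has the hydrogen arrived meanwhile? The new contact shows a C5-H4 distance of 1.27 Å, to be set beside a C5-H4 distance of 1.12 Å at the product end of the path.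

Next, the carbon skeleton. How stretched is the bond that has to let the aldehyde carbon go? The computed geometries show a C1-C5 distance of 1.53 Å at the reactant end of the path and a C1-C5 distance of 1.70 Å at the transition state. For this carbon-carbon distance, the forecast of 2.15 Å for C1-C5 was 0.45 Å too long.

Lengths alone do not say what the mode at the saddle point is doing. The structure has a single imaginary frequency of 1121i cm-1, and of the stretching of the three forming and breaking bonds in the imaginary mode, C4-H4 makes up 71%. For the skeleton's part, of the stretching of the three forming and breaking bonds in the imaginary mode, C1-C5 makes up 5%.

How high is the saddle point? A convention is needed here: unless something else is named, an energy here is an electronic energy at ωB97M-V/def2-TZVP on geometries from B3LYP-D3(BJ)/def2-SVP in the gas phase, and a barrier is counted from the minimum at the reactant end of the path. The products come with a reaction energy of 22.8 kcal/mol in electronic energy between the minima at the two ends of the path at ωB97M-V/def2-TZVP//B3LYP-D3(BJ)/def2-SVP in the gas phase. Does the choice of functional move the climb? In the calculation the barrier in electronic energy above the minimum at the reactant end of the path in the gas phase, always with the saddle point and the minima on both sides as optimised at B3LYP-D3(BJ)/def2-SVP, comes to 68.1 kcal/mol at B3LYP-D3(BJ)/def2-SVP, 72.0 kcal/mol at M06-2X/def2-TZVP and 72.2 kcal/mol at ωB97M-V/def2-TZVP. Against the last of these, the blind forecast of 62.0 kcal/mol for the barrier in electronic energy above the minimum at the reactant end of the path at ωB97M-V/def2-TZVP//B3LYP-D3(BJ)/def2-SVP in the gas phase was 10.2 kcal/mol too low.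

One question is left: how far along the change in bonding does the saddle point lie? For that, a measure of bonding must be fixed: bond orders are Wiberg bond orders in the IAO basis and charges are IAO charges, at B3LYP-D3(BJ)/def2-SVP. By that measure C4-H4 has covered 77% of the way to its product bond order at the transition state, and C5-H4 has covered 68% of the way to its product bond order. For the skeleton, C1-C5 has covered 28% of the way to its product bond order. Over the set, the three forming and breaking bonds have made 58% of their change in bond order on average. As to position on the path, the blind forecast that the transition state would be late does not hold: this is a central transition state.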